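The problem as it is set: acetic acid and vinyl alcohol combine in one step, `C[C:9](O)=[O:5].O[CH:7]=[CH2:4]>>C[C:9]1(O)[O:5][CH2:4][CH:7]1O`. How high is the barrier, and what is the reaction energy? The convention is fixed: barriers are counted from the separate reactants, each as the data set optimised it on its own; unless something else is named they are given in electronic energy, in the gas phase, at B3LYP-D3/TZVP. The energies are the RGD1 data set's own, at B3LYP-D3/TZVP; the set assigned the saddle point to this reaction with a trained classifier and reports no path followed from it at a DFT level; bond orders and charges are ours, at B3LYP-D3(BJ)/def2-SVP on the data set's geometries.

I read the structures. One reactant is `C[C:9](=[O:5])O`, with the carbonyl carbon C9 and the carbonyl oxygen O5. The other reactant is `[CH2:4]=[CH:7]O`, with C7 bearing a hydroxyl group and C4 as the methylene end. The product is `CC1(O)OCC1O`, a single molecule with a ring of four atoms.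

Which bonds? I compare the drawings. C9-C7 forms. O5-C4 forms. C7-C4 drops to a single bond. C9-O5 drops to a single bond. Two double bonds are given up and two single bonds appear. The four reacting atoms make a ring of four at the transition state. I commit to that: a four-centre addition of the carbonyl group over the alkene.

How high should this be? The forecaster reasoned that a thermal four-centre union of this kind is costly because the four orbitals cannot all overlap in phase. The forecaster argued that the enol is polarised toward C4 and that the carbonyl group is polarised toward O5. It reasoned that the new bonds would then pair like with like, so that no charge flow could ease the climb. The forecaster concluded that the barrier should be high.

For the climb the calculation gives a barrier of 64.8 kcal/mol in electronic energy at B3LYP-D3/TZVP in the gas phase (above the separate reactants, each as the data set optimised it on its own). On the height: the blind forecast of 46.0 kcal/mol for the barrier in electronic energy at B3LYP-D3/TZVP in the gas phase (above the separate reactants, each as the data set optimised it on its own) came out 18.8 kcal/mol too low.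

Next question: how close are the partners at the saddle point? The forecaster expected both new bonds to stand at similar partial lengths. The forecaster thought that C9-C7 should be the longer contact, since carbon-carbon bonds are longer in the product as well and since the groups on C9 and C7 would hamper the approach.

The calculation places the saddle point at 1.98 Å for C9-C7 and 2.00 Å for O5-C4 at the transition state. On the carbon-carbon contact: the forecast of 2.15 Å for C9-C7 came out 0.17 Å too long. On the carbon-oxygen contact: the forecast of 2.05 Å for O5-C4 came out 0.05 Å too long, which counts as a hit.

How much bonding is there at those distances? I need a definition before I go on: the bond orders are of Wiberg's kind, in the IAO basis and the charges are IAO charges, at B3LYP-D3(BJ)/def2-SVP on the data set's geometries. For the new bonds the calculation gives a C9-C7 bond order of 0.42 at the transition state and an O5-C4 bond order of 0.35. For the two old double bonds it gives a C7-C4 bond order of 1.26 and a C9-O5 bond order of 1.19. On how much of the change is made: the two forming bonds have made 41% of their change in bond order on average. On where the saddle point stands between the two sides: the transition state is central.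

Do the charges show a polar saddle point? On the carbonyl atoms the calculation gives 0.52 e on C9 at the transition state and -0.61 e on O5. On the alkene carbons it gives -0.06 e on C7 and -0.08 e on C4.

Now the balance of the two sides. I trade two double bonds for two single bonds in a four-membered ring. For that trade the calculation gives a reaction energy of 10.6 kcal/mol in electronic energy at B3LYP-D3/TZVP in the gas phase (between the molecules of the two sides, each as the data set optimised it on its own). For the way back, opening the ring again, it gives a reverse barrier of 54.2 kcal/mol in electronic energy at B3LYP-D3/TZVP in the gas phase (above the product as the data set optimised it on its own).

The answer: a barrier of 64.8 kcal/mol in electronic energy at B3LYP-D3/TZVP in the gas phase (above the separate reactants, each as the data set optimised it on its own); a reaction energy of 10.6 kcal/mol in electronic energy at B3LYP-D3/TZVP in the gas phase (between the molecules of the two sides, each as the data set optimised it on its own). A second calculation, at the more reliable ωB97M-V/def2-TZVP//B3LYP-D3(BJ)/def2-SVP and with each molecule at its lowest located minimum, gives this step a forward barrier of 73.1 kcal/mol.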